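Which groups sit at the reacting atoms of `C=C/[CH:5]=[N+:4](/C)[O-:2].COC[C:7]#[CH:6]>>C=C[C@H:5]1[N:4](C)[O:2][C:7](COC)=[CH:6]1`?

As drawn, from left to right, this step is a 1,3-dipolar cycloaddition of a nitrone to an alkyne.

In the nitrone, C5 carries one hydrogen and a vinyl group and is doubly bonded to N4. N4 bears a methyl group as well as O2, with a formal positive charge on N4 and a formal negative charge on O2. In the alkyne, C6 is the terminal carbon and carries one hydrogen. C7 carries a methoxymethyl group, joined through its methylene end, and the ether oxygen of that group stands one carbon away from C7.

Which bonds change? Two bonds form: C5-C6 joins the nitrone carbon to the terminal alkyne carbon, and O2-C7 joins the nitrone oxygen to the substituted alkyne carbon. C5-N4 drops to a single bond. C6-C7, a triple bond in the alkyne, is a double bond in the product.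

What does the product contain? It is a neutral molecule with a five-membered ring of C5, N4, O2, C7 and C6, and C5 is a stereocentre.

The geometries are those optimised in the gas phase, and a solvent model enters by single-point energies on them; the barriers told here are electronic energies, all at B3LYP-D3(BJ)/def2-SVP; each barrier stands above the separated molecules.

This step's barrier stands at 9.0 kcal/mol in the gas phase and at 11.2 kcal/mol in a conductor-like polarizable continuum model of toluene: the change of medium shifts the barrier by +2.2 kcal/mol.

Across the 474 steps counted in this class, the median shift of the barrier is +2.1 kcal/mol; eight of ten lie between +1.3 kcal/mol and +2.7 kcal/mol; this step is one of the counted; it lies within that span.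

Turning to a further step of this class, the barrier in the conductor-like model of toluene is estimated as the one in the gas phase plus 2.1 kcal/mol; the margin that goes with the estimate is 0.8 kcal/mol, the farthest that the span runs from its median; the margin takes up the spread of the shift: how near a continuum model comes to a real solvent is another matter.

With this step's own numbers the rule reads 9.0 kcal/mol plus 2.1 kcal/mol, or 11.1 kcal/mol; the barrier computed in the conductor-like model of toluene is 11.2 kcal/mol, and that leaves 0.1 kcal/mol, inside the margin; with nothing added the gap would be 2.2 kcal/mol.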